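Which bonds have to be made and broken in `CO[C:6]1=[C:5](C(F)(F)F)[O:8][C:2](=[O:3])[C:1]1=[O:9]>>CO[C:6]([C:5](C(F)(F)F)=[O:8])=[C:1]=[O:9].[C-:2]#[O+:3]`? The step drawn here, read from left to right, is a loss of carbon monoxide from a furan-2,3-dione to an alpha-oxoketene. You have two bonds to break, O8-C2 and C2-C1, and no two atoms that stand apart in the reactant get a new bond between them. What does the reactant look like? It is a five-membered ring of C1, C2, O8, C5 and C6, with a double bond between C5 and C6, a carbonyl oxygen O3 on C2 and a carbonyl oxygen O9 on C1. What else sits on the ring? C6 carries a methoxy group and C5 a trifluoromethyl group. Now take the products. C2 departs with O3 as `[C-:2]#[O+:3]`: C2-O3 rises to a triple bond, with a formal negative charge on C2 and a formal positive charge on O3. And the other product, `CO[C:6](=[C:1]=[O:9])[C:5](=[O:8])C(F)(F)F`? It is an open chain. O8-C5 rises to a double bond, which makes C5 a ketone carbon. C6-C5 drops to a single bond. C1-C6 rises to a double bond, and C6, C1 and O9 form the ketene end. A barrier is counted from the reactant at its lowest located minimum; the structures are the gas-phase ones throughout, and a solvent model is laid on them in single-point calculations; all barriers rest on electronic energies from B3LYP-D3(BJ)/def2-SVP. For this step a barrier of 31.1 kcal/mol in a conductor-like polarizable continuum model of acetonitrile stands beside one of 32.5 kcal/mol in the SMD (solvation model based on density) continuum model of acetonitrile: the change of model shifts the barrier by +1.4 kcal/mol. With 368 steps of this class counted, the barrier shifts by a median of +1.2 kcal/mol, in eight of ten steps by +0.9 kcal/mol to +1.5 kcal/mol; this step is one of the counted; it lies within that span. If a further step of this class is in question, add 1.2 kcal/mol to the value in the conductor-like model of acetonitrile, and the result estimates that step's barrier in the SMD model of acetonitrile, in most cases within 0.3 kcal/mol, the span's greatest distance from the median; that margin is on the change of model alone. On the present step 31.1 kcal/mol plus 1.2 kcal/mol comes out at 32.3 kcal/mol; computed in the SMD model of acetonitrile, the barrier is 32.5 kcal/mol, and that leaves 0.2 kcal/mol, inside the margin; the barrier in the conductor-like model of acetonitrile, left as it is, lies 1.4 kcal/mol from the value computed in the SMD model of acetonitrile.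

How often such an estimate holds was counted on some computed cases of the class; for further cases it may hold less often.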